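The bonds to be made in `CC(=O)[C:4]#[N+:2][O-:9].CCS(=O)(=O)[C:6]#[N:5]>>CCS(=O)(=O)[c:6]1[o:9][n:2][c:4](C(C)=O)[n:5]1` are C4-N5 and O9-C6, and no pair of bonded atoms is separated outright. The first partner, `CC(=O)[C:4]#[N+:2][O-:9]`, is a linear chain of three reacting atoms: C4 is triply bonded to N2, and N2 is singly bonded to O9. N2 carries the formal positive charge and O9 the formal negative charge. C4 bears an acetyl group, so its neighbour outside the chain is a carbonyl carbon, which also holds a methyl group. The second partner, `CCS(=O)(=O)[C:6]#[N:5]`, has two reacting atoms, C6 and N5, joined by a triple bond. C6 bears an ethylsulfonyl group, so its neighbour outside that bond is a sulfur atom, which holds two oxygen atoms and an ethyl group. N5 is a terminal nitrogen with no substituent. None of the five reacting atoms carries a hydrogen. The product is `CCS(=O)(=O)[c:6]1[o:9][n:2][c:4](C(C)=O)[n:5]1`.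

The step drawn here, read from left to right, is a 1,3-dipolar cycloaddition of a nitrile oxide to a nitrile.

In this step, C4 of the first partner takes up N5 of the second, and O9 takes up C6. The new bonds C4-N5 and O9-C6 join the two ends of the three-atom chain to the two ends of the two-atom unit, so a ring closes. At the saddle point, the reacting atoms form a ring of five atoms. The ring of the drawn product has five members, and read around it they are C6, O9, N2, C4 and N5. It holds one oxygen and two nitrogen atoms. N5 stands between the two ring carbons, and N2 and O9 are neighbours. C4-N2 and N5-C6 are drawn as triple bonds on the left and as ring bonds on the right. N2-O9 is drawn as a single bond on the left and as a ring bond on the right. The formal charges on N2 and O9 are gone from the drawn product. The acetyl group stays on C4, now between N2 and N5, and the ethylsulfonyl group stays on C6, now between O9 and N5. Each substituent therefore sits directly on a ring carbon of the product.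

Counted from the complex of the two partners, the energies are electronic, at B3LYP-D3(BJ)/def2-SVP in the gas phase; how far a bond has come is measured by the share made of its change in Wiberg bond order from end to end of the path. 14.1 kcal/mol is the barrier, -45.2 kcal/mol the reaction energy. At the saddle point C4-N5 measures 2.04 Å (bond order 0.32) and O9-C6 measures 2.24 Å (bond order 0.21). 22%: so far, on the mean, the two forming bonds have come at the saddle point; over 59 steps of the class, computed alike, the median is 21%, and the middle eight tenths run from 19% to 23%: this step lies at the upper edge of that span, within a point of its end. Of these steps the half with a reaction energy of -52.5 kcal/mol or under has its saddle points at a median of 20%, the other half at 22%: in this class the bonds have come less far at the saddle points of the more downhill steps; this step is of the less downhill half. Beside two other classes computed alike, from the most downhill on, each with its median reaction energy and the median of how far the bonds have come at its saddle points: this step's own class, 59 steps: -52.5 kcal/mol, 21%; 157 steps of the kind a Diels-Alder reaction of a 2-pyrone with an alkyne: -31.9 kcal/mol, 33%; 198 steps of the kind a retro-Diels-Alder loss of an alkyne from a 7-oxanorbornadiene to a furan: +11.1 kcal/mol, 60%. Eight of ten or more of the steps of this step's class keep within 2 points of its median; allow for as much on a next step of the class; less far the more downhill that next step is.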